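Good, let us begin at the reactant end of the path, with both partners exactly as they are drawn on the board: `C[N+:3](=[CH2:6])[N-:1]C(=O)C(F)(F)F.CN(C)[CH:4]=[CH2:9]>>CN(C)[C@H:4]1[N:1](C(=O)C(F)(F)F)[N:3](C)[CH2:6][CH2:9]1`. The step drawn here, read from left to right, is a 1,3-dipolar cycloaddition of an azomethine imine to an alkene.

Take the left-hand partner with me. N3 carries a methyl group and a double bond to C6, a methylene end, and it is drawn with a plus sign. Its neighbour N1 is drawn with a minus sign and carries the trifluoroacetyl group. Now the right-hand partner: C4 bears the dimethylamino group and a double bond to C9, the other methylene end.

Reading from left to right, you can name what has to change. Two bonds form: C6-C9 forms, and N1-C4 forms. C6-N3 drops to a single bond, and C9-C4 drops to a single bond. Walk round the drawn product and you count a five-membered ring of two nitrogens and three carbons. The calculation treats the endo shape of the transition state, with the dimethylamino group as its reference group. Two matters stay open for you as we go: the place of the transition state on the path, and the order in which the two new bonds change.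

First, a word on the numbers: energies are given in electronic energy at B3LYP-D3(BJ)/def2-SVP in the gas phase and a barrier is counted from the complex of the two partners, unless something else is named. Likewise, by bond order is meant the Wiberg bond order in the IAO basis.

Put your eye on C6 and C9, then on N1 and C4. At 1% of the stretch of the path in which the bonds change, the electronic energy at B3LYP-D3(BJ)/def2-SVP in the gas phase is 0.8 kcal/mol above the complex of the two partners, with C6-C9 at 2.55 Å (bond order 0.16), N1-C4 at 2.93 Å (0.03).

Where does the transition state lie? The transition state lies at 16% of the stretch of the path in which the bonds change. For the height of that saddle point you have a barrier that comes to 2.0 kcal/mol above the complex of the two partners, in electronic energy at B3LYP-D3(BJ)/def2-SVP in the gas phase. Right beside it stands a barrier that comes to 5.2 kcal/mol above the complex of the two partners, in electronic energy at ωB97M-V/def2-TZVP//B3LYP-D3(BJ)/def2-SVP in the gas phase.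

Which of the two new bonds has come further there? At the transition state, N1-C4 is less advanced than C6-C9. How early or late is this transition state? At the transition state the two forming bonds stand, on average, at 20% of their change in bond order; under 40% counts as early and over 60% as late, so it is early; the per cent of the stretch measures something else, the place on the way.

Do the two bonds change together, or one after the other? Along the path C6-C9 changes before N1-C4. In the calculation, C6-C9 is half changed at 23% of the stretch of the path in which the bonds change, and N1-C4 is half changed at 74% of that stretch. The path runs in two stages through a single transition state, with no minimum between them.

Now look at C6-C9 and N1-C4 once more. At 51% of the stretch of the path in which the bonds change, the electronic energy at B3LYP-D3(BJ)/def2-SVP in the gas phase is 7.3 kcal/mol below the complex of the two partners, with C6-C9 at 1.60 Å (bond order 0.89), N1-C4 at 2.38 Å (0.26). At 51% of that stretch the path is not yet at its end: the energy there lies 20.8 kcal/mol above the minimum at the product end of the path. The calculation gives you a reaction energy that comes to -28.1 kcal/mol between the minima at the two ends of the path, in electronic energy at B3LYP-D3(BJ)/def2-SVP in the gas phase.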